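`COC(OC)[C:6]([N-:9][N+:1]#[C:10]C)=[C:7](C)[CH3:3]`

In the nitrile imine, C10 carries a methyl group and a triple bond to N1, which bears the formal positive charge. N9, with the formal negative charge, joins N1 to C6. C6 carries a dimethoxymethyl group and a double bond to C7, and C7 carries two methyl groups, one of which is C3, the carbon that holds H3. The reaction as drawn is `COC(OC)[C:6]([N-:9][N+:1]#[C:10]C)=[C:7](C)[CH3:3]>>COC(OC)/[C:6](=[N:9]/[N:1]=[CH:10]/C)[C:7](C)=[CH2:3]`. As drawn, from left to right, this step is a [1,6] shift of hydrogen from a methyl group, cis to the dipole on the far carbon of the vinyl group, to the nitrile carbon of an N-vinyl nitrile imine, giving an azine. This shift is one of two rival steps of this nitrile imine, and this calculation does not show it to beat the other, ring closure to a 4H-pyrazole. One bond forms and one breaks: H3-C3 breaks and H3-C10 forms. C3-C7 rises to a double bond, C7-C6 drops to a single bond, and C6-N9 rises to a double bond. The product is a neutral azine with both formal charges gone. Its C10 bears the former H3 and a methyl group and is drawn with a double bond to N1, while C3 is now a terminal methylene on C7. On geometries from B3LYP-D3(BJ)/def2-SVP throughout: electronic energies in the gas phase, with barriers from the reactant at its lowest located minimum. +2.0 kcal/mol: by so much this step's barrier moves from B3LYP-D3(BJ)/def2-SVP, 22.4 kcal/mol, to ωB97M-V/def2-TZVP, 24.4 kcal/mol. In its class the 99 steps computed alike have a median move of +1.3 kcal/mol; the middle eight tenths reach from -0.2 kcal/mol to +2.3 kcal/mol: this step lies inside that span. The median move of the class, +1.3 kcal/mol, falls short of the allowance in size, so the allowance weighs more; for a next step computed alike, put the ωB97M-V/def2-TZVP barrier at the B3LYP-D3(BJ)/def2-SVP barrier plus the class's median, allowance 1.5 kcal/mol: in eight of ten cases or more a counted step stayed within the allowance. With nothing added this step's barriers at B3LYP-D3(BJ)/def2-SVP and at ωB97M-V/def2-TZVP lie 2.0 kcal/mol apart; the class's median added gives a sum of 23.7 kcal/mol, 0.7 kcal/mol away: within the allowance. The 99 steps counted do not include this step.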